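I start where the forecaster started, with nothing but the drawn structures. The forecaster thought at once of a fragmentation through a ring. The reactant is `N#CCC(N)=O`, with labels `O=[C:3]([NH2:4])[CH2:1][C:5]#[N:2]`. It has an amide group and a cyano group, joined through the methylene carbon C1. The products are `C=C=N` and `N=C=O`.

I list what must happen. N4-H4 breaks. N2-H4 forms. C3-C1 breaks. H4, N4, C3, C1, C5 and N2 make a ring of six atoms at the transition state. That much anyone can read off the drawing.

Now the forecaster's reasoning on the barrier. The forecaster reasoned that the nitrile nitrogen would be a poor acceptor for the hydrogen. It reasoned that the linear cyano group would have to bend to reach H4. The forecaster judged the carbon-carbon single bond to be strong, and it expected no help from any neighbouring group in breaking it. The forecaster held that the two cumulene products would cost energy against the reactant. It therefore expected a costly step.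

Next, the look of the transition state. The forecaster reasoned that such a reaction should have a transition state resembling the products. It expected a late saddle point.

Then the hydrogen. The forecaster pictured H4 close to midway between the two nitrogens. It expected H4 to be slightly closer to N4, its origin, than to N2, its destination.

That is the forecast. I commit to it and move to the calculation.

Geometry comes before energy. At the start the calculation gives N4-H4 at 1.01 Å at the reactant end of the path and C3-C1 at 1.55 Å. At the saddle point it gives N2-H4 at 1.20 Å and N4-H4 at 1.43 Å and C3-C1 at 2.26 Å at the transition state. For the two bonds to hydrogen, N4-H4 at the transition state, 1.43 Å, is longer than N2-H4, 1.20 Å. So the guess that H4 would be slightly closer to N4 than to N2 does not hold. The saddle point carries a single imaginary frequency of 1043i cm-1. I ask which bond moves in that mode. The calculation says that N4-H4 makes up 59% of the stretching of the three forming and breaking bonds in the imaginary mode, and that N2-H4 makes up 38% of the stretching of the three forming and breaking bonds in the imaginary mode. For the carbon-carbon bond, C3-C1 makes up 3% of the stretching of the three forming and breaking bonds in the imaginary mode.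

How far have the bonds changed? A convention is needed here: the bond orders are of Wiberg's kind, in the IAO basis and the charges are IAO charges, at B3LYP-D3(BJ)/def2-SVP. The calculation finds a bond order of 0.51 for N2-H4 at the transition state, a bond order of 0.34 for N4-H4 and a bond order of 0.30 for C3-C1. On the average over these bonds, the three forming and breaking bonds have made 64% of their change in bond order on average. The calculation also gives a synchronicity of 0.97 at the transition state. As for the course of the path, the path runs in one stage.

What about the charges? On the hydrogen the calculation gives a charge of 0.28 e on H4 at the reactant end of the path and a charge of 0.28 e on H4 at the transition state. On the methylene carbon it gives a charge of -0.33 e on C1 at the reactant end of the path and a charge of -0.43 e on C1 at the transition state.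

Now I need energies. The convention: unless something else is named, an energy here is an electronic energy at M06-2X/def2-TZVP on geometries from B3LYP-D3(BJ)/def2-SVP in the gas phase, and a barrier is counted from the minimum at the reactant end of the path. The calculation gives a 60.3 kcal/mol barrier in electronic energy above the minimum at the reactant end of the path at M06-2X/def2-TZVP//B3LYP-D3(BJ)/def2-SVP in the gas phase. For the whole step it gives a reaction energy of 37.1 kcal/mol in electronic energy between the minima at the two ends of the path at M06-2X/def2-TZVP//B3LYP-D3(BJ)/def2-SVP in the gas phase.

I go through the guesses one by one. On the height of the climb: the blind forecast of 61.0 kcal/mol for the barrier in electronic energy above the minimum at the reactant end of the path at M06-2X/def2-TZVP//B3LYP-D3(BJ)/def2-SVP in the gas phase came out 0.7 kcal/mol too high, which counts as a hit. On the place of the saddle point: the blind forecast that the transition state would be late holds: the saddle point is late. On the new bond to hydrogen: the blind forecast of 1.32 Å for N2-H4 at the transition state came out 0.12 Å too long, which counts as a hit. On the old bond to hydrogen: the forecast of 1.28 Å for N4-H4 came out 0.15 Å too short, which counts as a hit.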